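What does this chlorinated ring do when it opens, and what number belongs to that step?

Start with the groups in `CC[C@H:5]1[C:2](=O)[CH:3]=[C:8]1Cl>>CC/[CH:5]=[C:8](/Cl)[CH:3]=[C:2]=O`: an ethyl group and a hydrogen sit on C5, the ketone oxygen sits on C2, a chlorine sits on C8, and C3 carries one hydrogen. As drawn, from left to right, this step is an electrocyclic ring opening of a cyclobutenone to a vinylketene.

On the left stands a four-membered ring of C2, C3, C8 and C5: a ketone with a carbon-carbon double bond between C3 and C8, and with C5 as its stereocentre. On the right stands an open chain with two cumulated double bonds at C2. The one bond that breaks is C2-C5, and no bond forms between atoms that were apart. The others change in order as drawn: C3-C8 drops to a single bond, C2-C3 rises to a double bond, and C8-C5 rises to a double bond. C2 becomes the ketene carbon. C5 becomes an alkene carbon, and across C8-C5 the ethyl group and the chlorine stand trans.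

A reaction energy here is the product side's energy less the reactant side's, taken between the reactant and the product, each at its lowest located minimum; the class is one in which one molecule becomes another; energies, geometries and harmonic frequencies alike come from B3LYP-D3(BJ)/def2-SVP, gas phase. This step has an electronic reaction energy of -2.5 kcal/mol; with zero-point energy it stands at -3.8 kcal/mol: a correction of -1.3 kcal/mol. The correction is a change in zero-point energy, the energy that every vibration keeps even at absolute zero: no molecule is gained or lost here, so the correction reflects stiffer or softer vibrations, not more or fewer of them. Across all classes, over 14,077 computed steps in which one molecule becomes another (none larger than 26 non-hydrogen atoms), 0.0 kcal/mol is the median correction, and from -0.9 kcal/mol to +1.8 kcal/mol lie four in five; for any such step of a class not counted here the electronic reaction energy stands as the estimate; margin 1.8 kcal/mol. Narrowed to this class (919 counted steps) the median correction is -1.0 kcal/mol and four in five fall between -1.3 kcal/mol and -0.6 kcal/mol; this step lies at the lower end of that range. For a further step of the class: take 1.0 kcal/mol off its electronic reaction energy to obtain the one with zero-point energy; margin 0.4 kcal/mol, that range's farthest reach from its median; a margin here is on the correction alone, not on the reaction energy's own accuracy. On this step the coarser rule adds nothing: -2.5 kcal/mol against -3.8 kcal/mol computed, 1.3 kcal/mol apart, inside the coarser rule's margin of 1.8 kcal/mol. With the class's median instead, -2.5 kcal/mol less 1.0 kcal/mol makes -3.5 kcal/mol, 0.3 kcal/mol away from the computed -3.8 kcal/mol, inside the class's margin of 0.4 kcal/mol; of the two the class's rule lands nearer.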